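`C[C@H:2]1C[NH:4][C@H]1C#N`

Look for two bonds in this reaction, N4-H2 and C2-H2: `C[C@H:2]1C[NH:4][C@H]1C#N>>C[C-:2]1C[NH2+:4][C@H]1C#N`. In this step, as in every member of its class, a hydrogen-nitrogen bond forms and a carbon-hydrogen bond breaks; the members are steps that start from one molecule, all from two public data sets and recomputed here. In the steps of one class the same bonds change and the same ones share an atom; the members have at most 9 non-hydrogen atoms.

You make N4-H2 and you break C2-H2, and both bonds belong to one hydrogen, H2. What is the reactant? It is an uncharged azetidine, a saturated four-membered ring with one nitrogen in it. Which atoms of that ring carry what? C2 bears a methyl group and H2. N4 is a secondary amine nitrogen with one hydrogen of its own. On one side, a methylene joins C2 to N4; on the other side, the ring carbon that bears the cyano group joins them. Are C2 and N4 bonded to each other? They are not: each of those two ring carbons stands between them. The drawing also marks a configuration at C2 and at the carbon with the cyano group. And the product? N4 now bears two hydrogens and a formal positive charge, while C2 bears a formal negative charge, keeps its methyl group and has no hydrogen and no configuration mark.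

In this class one molecule passes through the saddle point; level, geometries and harmonic frequencies: B3LYP-D3(BJ)/def2-SVP; an ideal gas, 298.15 K, 1 atm; barriers count from the minimum at the reactant end of the path. The Gibbs free energy of activation is the electronic barrier plus the changes in zero-point energy and thermal enthalpy, plus the entropy term, which is minus the temperature times the change in entropy. -3.7 kcal/mol: that is the correction of this step, whose barrier is 79.6 kcal/mol in electronic energy and 75.9 kcal/mol in free energy. 197 steps of the class are counted: their median correction is -3.7 kcal/mol, and four of five run from -4.4 kcal/mol to -3.0 kcal/mol; this step's correction lies inside that range. A margin of 0.7 kcal/mol around the electronic barrier less 3.7 kcal/mol took in at least four in five of these steps: keep it for a further step. Checked on this step itself: 75.9 kcal/mol from the rule, 75.9 kcal/mol from the calculation, a distance of 0.0 kcal/mol, inside the margin.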